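How far does the barrier of the step `CS[C:6](=[S:5])[O:3][c:9]1cccc(-c2ccncc2)c1>>CS[C:6]([S:5][c:9]1cccc(-c2ccncc2)c1)=[O:3]` differ from level to level when the saddle point and the minima stay those of a single optimisation?

C9-S5 has to form and C9-O3 has to break; in the same step, as drawn, O3-C6 rises to a double bond and C6-S5 drops to a single bond. The step drawn here, read from left to right, is a 1,3 shift of an aryl group from oxygen to sulfur in O-aryl thiono compounds. C9 belongs to a six-membered carbon ring that carries a pyridine ring at the meta position, and in the product this ring is bound to S5 in place of O3. On C6, S5 is doubly bound in the reactant and O3 in the product, and the methylsulfanyl group stays on C6 on both sides of the arrow.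

The saddle point and the minima on both sides were optimised at B3LYP-D3(BJ)/def2-SVP in the gas phase, and every other level is a single point on those structures. Three questions are open. How high is the barrier at the level of the optimisation? What do the other levels give for the barrier and the reaction energy? How far does each of these barriers stand from the one at the level of the optimisation?

Energies are given in electronic energy at B3LYP-D3(BJ)/def2-SVP in the gas phase and a barrier is counted from the reactant at its lowest located minimum, unless something else is named. For the optimised structures the calculation finds a barrier of 40.3 kcal/mol at B3LYP-D3(BJ)/def2-SVP in the gas phase, in electronic energy, above the reactant at its lowest located minimum. The two minima are separated by a reaction energy of -13.5 kcal/mol at B3LYP-D3(BJ)/def2-SVP in the gas phase, in electronic energy, between the reactant and the product, each at its lowest located minimum.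

Now the single points, beginning with B3LYP/6-31G(d). Here the step has a barrier of 39.4 kcal/mol at B3LYP/6-31G(d)//B3LYP-D3(BJ)/def2-SVP in the gas phase, in electronic energy, above the reactant at its lowest located minimum. The two ends of the step are separated by a reaction energy of -13.2 kcal/mol at B3LYP/6-31G(d)//B3LYP-D3(BJ)/def2-SVP in the gas phase, in electronic energy, between the reactant and the product, each at its lowest located minimum. From B3LYP-D3(BJ)/def2-SVP to B3LYP/6-31G(d)//B3LYP-D3(BJ)/def2-SVP the barrier, counted from the reactant at its lowest located minimum, moves by 0.9 kcal/mol: the two values count as about the same; both barriers are in electronic energy in the gas phase.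

The next level is ωB97M-V/def2-TZVP. Its single points give a barrier of 41.4 kcal/mol at ωB97M-V/def2-TZVP//B3LYP-D3(BJ)/def2-SVP in the gas phase, in electronic energy, above the reactant at its lowest located minimum. For the two ends of the step they give a reaction energy of -15.0 kcal/mol at ωB97M-V/def2-TZVP//B3LYP-D3(BJ)/def2-SVP in the gas phase, in electronic energy, between the reactant and the product, each at its lowest located minimum. From B3LYP-D3(BJ)/def2-SVP to ωB97M-V/def2-TZVP//B3LYP-D3(BJ)/def2-SVP the barrier, counted from the reactant at its lowest located minimum, rises by 1.1 kcal/mol; both barriers are in electronic energy in the gas phase.

That leaves ωB97X-D/def2-TZVP. The step now has a barrier of 41.9 kcal/mol at ωB97X-D/def2-TZVP//B3LYP-D3(BJ)/def2-SVP in the gas phase, in electronic energy, above the reactant at its lowest located minimum. Its two ends are separated by a reaction energy of -15.6 kcal/mol at ωB97X-D/def2-TZVP//B3LYP-D3(BJ)/def2-SVP in the gas phase, in electronic energy, between the reactant and the product, each at its lowest located minimum. From B3LYP-D3(BJ)/def2-SVP to ωB97X-D/def2-TZVP//B3LYP-D3(BJ)/def2-SVP the barrier, counted from the reactant at its lowest located minimum, rises by 1.6 kcal/mol; both barriers are in electronic energy in the gas phase.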